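Start with the ring of five reacting atoms at the saddle point, and read them off the reaction as drawn: `Clc1ccc([CH:4]=[N+:1]=[N-:6])cc1.N#C[C:5]#[C:2]C#N>>N#C[C:5]1=[C:2](C#N)[N:6]=[N:1][C@@H:4]1c1ccc(Cl)cc1`. Which five are they? The diazo unit gives three of them: C4, which carries one hydrogen and the para-chlorophenyl group, then N1 in the middle with its formal plus charge, then N6 at the end with its formal minus charge. The alkyne gives the other two, C5 and C2, and each of these carries one cyano group.

Where do the new bonds go? Look at the ends of each partner in the drawing. Two bonds form, C4-C5 and N6-C2, and they tie the two ends of the diazo unit to the two ends of the alkyne. What becomes of the bonds already there? C4-N1 is drawn double on the left, and it drops to a single bond in the product. C5-C2 is drawn triple on the left, and it drops to a double bond. N6-N1 is drawn double on both sides, and the formal charges on N1 and N6 are gone on the right.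

Now take stock of the product atom by atom. C4 has four different neighbours: its hydrogen, the aryl group, N1 and C5. C5 and C2 each keep their cyano group. Does anything leave? Nothing does: every atom of both reactants stands in the product, and one step turns two molecules into one. How high is the saddle point of that step?

Energies are electronic, at B3LYP-D3(BJ)/def2-SVP; the barrier is counted from the complex of the two partners; each number in a solvent rests on single points at the gas-phase geometries and is set against the gas phase; 0.5 kcal/mol or less counts as about the same. The calculation gives a barrier of 11.7 kcal/mol in the gas phase. The conductor-like model lowers the barrier by 2.8 kcal/mol in acetonitrile and lowers it by 1.4 kcal/mol in toluene. SMD lowers the barrier by 2.8 kcal/mol in acetonitrile and lowers it by 1.2 kcal/mol in toluene. The conductor-like model and SMD lie within 0.5 kcal/mol of each other in the barrier, for each solvent. Charges are IAO charges. The labelled atoms are the diazo carbon C4, the diazo nitrogens N1 and N6, and the alkyne carbons C5 and C2, and at them C4-C5 and N6-C2 form, C4-N1 drops to a single bond and C5-C2 drops to a double bond. At the transition state the labelled atoms bear 0.15 e less charge, signs aside, than at the reactant end of the path. Of every 100 steps computed alike whose labelled atoms bear over 0.10 e less charge, signs aside, at the transition state, acetonitrile in the conductor-like model lowers the barrier in 31, leaves it about the same in 36 and raises it in 33: this step is one of the 31 with the lower barrier; in SMD acetonitrile lowers this step's barrier.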